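`C/[N:8]=[N+:6](\C)[N-:9]C(=O)C(F)(F)F.C1CC1[CH:7]=[CH2:1]>>C[N:8]1[N:6](C)[N:9](C(=O)C(F)(F)F)[CH2:1][C@@H:7]1C1CC1`

`CC(=O)[N-:9]/[N+:6](C)=[N:8]/C.C1CC1[CH:7]=[CH2:1]>>CC(=O)[N:9]1[N:6](C)[N:8](C)[C@@H:7](C2CC2)[CH2:1]1`

The pair shown is made of two reactions of a single class: from left to right as drawn, a 1,3-dipolar cycloaddition of an azimine to an alkene each time.

The single change between the two structures is the group on N9, which is trifluoroacetyl in the trifluoroacetyl member and acetyl in the acetyl member. On the left-hand side of each reaction stand two separate molecules. One is an open chain of three nitrogens, N8, N6 and N9, with a methyl group on N8 and another on N6; N6 bears the formal positive charge and N9 the formal negative charge. The other is an alkene with the double bond C7-C1 and a cyclopropyl group on C7. On the right-hand side of each reaction stands one molecule, a five-membered ring of N8, N6, N9, C1 and C7, with both formal charges gone. Two bonds are new there: N8-C7 and N9-C1. N8-N6 drops to a single bond, and C7-C1 drops to a single bond as well. The changed group sits directly on N9, an atom whose bonds change: on the left-hand side at the negatively charged end of the chain, on the right-hand side on the ring nitrogen bonded to C1. Its carbonyl carbon is the atom attached to N9. The part that differs lies further off: the carbon beyond the carbonyl carbon carries three fluorine atoms in the trifluoroacetyl member and three hydrogen atoms in the acetyl member.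

Lower means more negative or less positive, and a lower member is named only where the two differ by more than 1.0 kcal/mol; the structures of reactants and products were optimised once, in the gas phase, and both media use them; only the medium changes; the reaction energies stay electronic and at B3LYP-D3(BJ)/def2-SVP; both reaction energies are defined alike: the difference between the separate, relaxed molecules of the two sides, with the left-hand side subtracted. Taken in the gas phase, the reaction energy is -42.8 kcal/mol in the trifluoroacetyl member's case and -48.2 kcal/mol in the acetyl member's; the difference comes to 5.4 kcal/mol, and the lower value belongs to the acetyl member. The reaction energies in a conductor-like polarizable continuum model of acetonitrile are -36.2 kcal/mol (the trifluoroacetyl member) and -42.9 kcal/mol (the acetyl member): the acetyl member is lower in reaction energy by 6.7 kcal/mol. The acetyl member's reaction energy less the trifluoroacetyl member's equals the energy of an exchange on paper, in which the acetyl member's reaction runs forwards and the trifluoroacetyl member's backwards. The shifts from the gas phase to the conductor-like model of acetonitrile are +6.6 kcal/mol (the trifluoroacetyl member) and +5.3 kcal/mol (the acetyl member); with its sign, the difference is -5.4 kcal/mol before and -6.7 kcal/mol after the change, 1.3 kcal/mol apart. For 289 pairs from 214 reactions of the class, this change of medium shifts a reaction energy by 6.1 kcal/mol and the difference within a pair by 1.0 kcal/mol, median sizes; in eight pairs out of ten the difference changes by at most 1.7 kcal/mol; for the 224 pairs that can be ranked in the gas phase, the ranking in the conductor-like model of acetonitrile is the same in 193, reversed in 1 and too close to call in 30; this pair was itself counted. For one more pair from the class, the difference in the conductor-like model of acetonitrile can be put equal to the one in the gas phase, a rule that is off by 1.7 kcal/mol or less eight times out of ten; of the 224 ranked pairs the ranking survives in 193; the 1.0 kcal/mol of a difference compares with 6.1 kcal/mol for a reaction energy on its own: at least double; the accuracy of the continuum model is not what these counts test. This pair's own difference changes by 1.3 kcal/mol between the two settings, within the rule's 1.7 kcal/mol; the acetyl member stays the lower member, in the gas phase and in the conductor-like model of acetonitrile.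

How often such an estimate holds was counted on some computed cases of the class; for further cases it may hold less often.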